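What sits on the reacting atoms? The step as drawn is `CC(C)C[C@@:5]1(C)[CH:8]=[CH:4][CH2:6][S:7]1(=O)=O>>CC(C)C/[C:5](C)=[CH:8]/[CH:4]=[CH2:6].O=[S:7]=O`. The step drawn here, read from left to right, is a cheletropic loss of sulfur dioxide from a 3-sulfolene to a diene.

Which atoms make up the ring of the reactant? It is a five-membered ring of four carbons and one sulfur. Going round it from the sulfur, the atoms are S7, C5, C8, C4 and C6, and C6 closes back onto S7. S7 carries two oxygens, each by a double bond. C8 and C4 share the one carbon-carbon double bond of the ring.

What does each ring carbon bear? C5 bears a methyl group and an isobutyl group, and it has no hydrogen. The isobutyl group is joined to C5 through its methylene and branches at its second carbon from C5. With S7 and C8 as its neighbours in the ring, C5 is a quaternary carbon and, as drawn, a stereocentre. C6 bears two hydrogens and no group. C8 and C4 bear one hydrogen each. The two carbons on S7 thus differ: one has two carbon groups, the other has none.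

Which bonds break? There are two, and both are bonds to sulfur: C5-S7 breaks, and C6-S7 breaks. S7 departs with its two oxygens as sulfur dioxide. It is bonded to two carbons in the reactant and to none in the product. One molecule goes in and two come out.

What becomes of the four ring carbons? They stay linked as an open chain, in the order C5, C8, C4, C6. No new link appears between atoms that were apart in the reactant. C5-C8 rises to a double bond. C4-C6 rises to a double bond. C8-C4 drops to a single bond.

What does the product carry? The diene is `[CH2:6]=[CH:4]/[CH:8]=[C:5](\C)CC(C)C`, and all nine carbons of the reactant are in it. C6 is now a methylene end with its two hydrogens. C5 is the opposite end, a carbon of a double bond that still bears the methyl and the isobutyl group, and its stereocentre is gone.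

At B3LYP-D3(BJ)/def2-SVP in the gas phase: electronic energies, counted from the minimum at the reactant end of the path; a bond's progress is the share made of its change in Wiberg bond order between the path's two ends. The step has a barrier of 20.2 kcal/mol and a reaction energy of -0.5 kcal/mol. The saddle point has C5-S7 at 2.53 Å (bond order 0.24) and C6-S7 at 2.18 Å (bond order 0.42).

On the mean the two breaking bonds have come 57% of their way at the saddle point; the 408 steps of its class computed alike show a median of 54%, eight of ten between 50% and 58%: this step lies at the upper edge of that span, within a point of its end. These steps split at their median reaction energy, +1.1 kcal/mol: the half with the lower reaction energies has its saddle points at a median of 54%, the other half at 55%: within a point of each other: in this class the two halves do not part; this step is of the half with the lower reaction energies. Beside two other classes computed alike, from the most downhill on, each with its median reaction energy and the median of how far the bonds have come at its saddle points: a 1,3-dipolar cycloaddition of a diazo compound to an alkyne, 233 steps: -44.0 kcal/mol, 27%; a Wolff rearrangement, 90 steps: -23.2 kcal/mol, 40%; this step's class, 408 steps: +1.1 kcal/mol, 54%. On a next step of this step's class allow for 4 points to either side of the class's median: eight of ten or more of its steps lie within that. On the same geometries the more reliable ωB97M-V/def2-TZVP gives this step a barrier of 34.1 kcal/mol and a reaction energy of +11.8 kcal/mol. In electronic energy the step is therefore uphill, not downhill. At ωB97M-V/def2-TZVP the median reaction energy for this step's class would be about +14 kcal/mol in place of +1.1 kcal/mol. At ωB97M-V/def2-TZVP the median reaction energy for the Wolff rearrangement would be about -33 kcal/mol in place of -23.2 kcal/mol.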